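The reaction `[CH3:3][OH:8].Cc1cccc(/[CH:4]=[N:9]/C)c1>>[CH2:3]=[O:8].Cc1cccc([CH2:4][NH:9]C)c1` calls for making H3-C4 and H8-N9 and for breaking H3-C3 and O8-H8. The step drawn here, read from left to right, is an uncatalysed transfer of two hydrogens from an alcohol to an imine. Methanol, `[CH3:3][OH:8]`, supplies C3 and O8: C3 carries H3 and two other hydrogens, and O8 carries H8. In the imine `C/[N:9]=[CH:4]/c1cccc(C)c1`, C4 and N9 share a double bond. C4 bears one hydrogen and a benzene ring, which has a methyl group meta to C4, and N9 bears a methyl group. H3 passes from C3 to C4, and H8 passes from O8 to N9. C3-O8 rises to a double bond. That leaves formaldehyde, `[CH2:3]=[O:8]`, with two hydrogens on C3. C4-N9 drops to a single bond. That leaves the amine `C[NH:9][CH2:4]c1cccc(C)c1`, in which C4 bears the former H3, its original hydrogen and the ring, and N9 bears the former H8, a methyl group and C4. The geometries are those optimised in the gas phase, and a solvent model enters by single-point energies on them; every barrier here is an electronic energy at B3LYP-D3(BJ)/def2-SVP; every barrier is taken from the separated molecules. For this step the calculation gives a barrier of 20.9 kcal/mol in the gas phase and of 21.8 kcal/mol in a conductor-like polarizable continuum model of acetonitrile; that makes a shift of +0.9 kcal/mol. Looking at all 167 counted steps of this class, this change of medium moves the barrier by +1.3 kcal/mol in the median; +0.6 kcal/mol to +1.9 kcal/mol covers eight of ten steps; this step, itself counted, lies within that span. With a further step of the class in view, the barrier in the conductor-like model of acetonitrile is estimated as the one in the gas phase plus 1.3 kcal/mol, in most cases within 0.7 kcal/mol, the span's greatest distance from the median; no error of a continuum model is in that margin, only the spread of the shift; at 0.7 kcal/mol the margin is over half of the median's 1.3 kcal/mol: the rule says which way the barrier shifts rather than how far. Taking this step as the case, 20.9 kcal/mol plus 1.3 kcal/mol is 22.2 kcal/mol, while the conductor-like model of acetonitrile gives 21.8 kcal/mol; the two lie 0.4 kcal/mol apart, inside the margin; the barrier in the gas phase, left as it is, lies 0.9 kcal/mol from the value computed in the conductor-like model of acetonitrile.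

How often such an estimate holds was counted on some computed cases of the class; for further cases it may hold less often.

On the same geometries the more reliable ωB97M-V/def2-TZVP gives this step a gas-phase barrier of 31.1 kcal/mol.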